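`Fc1ccc([N:4]=[N+:8]=[N-:7])cc1.C[C:6]#[CH:1]>>C[c:6]1[n:4](-c2ccc(F)cc2)[n:8][n:7][cH:1]1`

`Fc1ccc([N:4]=[N+:8]=[N-:7])cc1.COC[C:6]#[CH:1]>>COC[c:6]1[n:4](-c2ccc(F)cc2)[n:8][n:7][cH:1]1`

As drawn, from left to right, either reaction is a 1,3-dipolar cycloaddition of an azide to an alkyne.

The single change between the two structures lies on C6 of the alkyne: the methyl member bears a methyl group there, and the methoxymethyl member bears a methylene carbon linked through an ether oxygen to a terminal methyl group. This varied group stands directly on an atom of a bond that forms. The azide is the same molecule in both reactions, a benzene ring with fluorine and the azide group in para positions. The ring is attached to N4, the chain continues through N8 to the terminal N7, and the formal charges are drawn as positive on N8 and negative on N7. Each alkyne is terminal, with C1 bearing a hydrogen and triply bonded to C6.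

In both reactions two bonds form, N4-C6 and N7-C1, and no bond breaks as drawn. The five atoms N4, N8, N7, C1 and C6 thereby close into one ring of three nitrogens and two carbons. Each product is a triazole in which N4 carries the fluorophenyl group, C1 keeps its hydrogen and C6, the ring neighbour of N4, carries the methyl group in the methyl member and the methoxymethyl group in the methoxymethyl member.

The kind of energy and the medium stay the same throughout: electronic energy, in the gas phase; both members' barriers are counted from the separated molecules; gaps of 1.0 kcal/mol or less are left uncalled; the geometries come from B3LYP-D3(BJ)/def2-SVP for both levels.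

At B3LYP/def2-SVP, the methyl member has a barrier of 20.1 kcal/mol and the methoxymethyl member one of 17.1 kcal/mol; the methoxymethyl member's is the lower by 3.0 kcal/mol.

At B3LYP-D3(BJ)/def2-SVP the barrier is 14.3 kcal/mol for the methyl member and 10.1 kcal/mol for the methoxymethyl member, a gap of 4.2 kcal/mol with the methoxymethyl member as the lower.

The barriers move by -5.8 kcal/mol for the methyl member and by -7.0 kcal/mol for the methoxymethyl member between B3LYP/def2-SVP and B3LYP-D3(BJ)/def2-SVP; with its sign, as the methoxymethyl member's barrier less the methyl member's, the gap reads -3.0 kcal/mol and then -4.2 kcal/mol: a move of 1.2 kcal/mol.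

For the 510 pairs counted in this class, which 385 reactions make up, a gap moves by 0.6 kcal/mol in the median where a barrier moves by 6.4 kcal/mol (sizes alone), and by 1.4 kcal/mol or less in eight pairs of ten; 263 of the pairs have a gap that is called at B3LYP/def2-SVP: at B3LYP-D3(BJ)/def2-SVP the order is kept in 197 of these, turned round in 7 and too close to call in 59; the count takes in this pair too.

Turning to a further pair of the class, what the gap is at B3LYP/def2-SVP serves as the estimate at B3LYP-D3(BJ)/def2-SVP, and eight of ten stay within 1.4 kcal/mol of that; the barriers themselves move at least twice as far: 6.4 kcal/mol in the median against 0.6 kcal/mol; the 1.4 kcal/mol comes from the spread of the gaps' moves and says nothing of the error of either level.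

For this pair the gap's move is 1.2 kcal/mol: within the 1.4 kcal/mol that covers eight cases of ten; the methoxymethyl member has the lower barrier at B3LYP/def2-SVP and at B3LYP-D3(BJ)/def2-SVP alike: the order holds.

How often such an estimate holds was counted on some computed cases of the class; for further cases it may hold less often.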